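`C[C:3]#[C:1][CH2:5][B:9]1OCCO1.FC(F)[CH:6]=[O:7]`

Notes for later. Six atoms make up the ring where the bonds change: C3, C1, C5, B9, O7 and C6, in that order around it. The step as drawn: `C[C:3]#[C:1][CH2:5][B:9]1OCCO1.FC(F)[CH:6]=[O:7]>>C[C:3](=[C:1]=[CH2:5])[C@@H:6](C(F)F)[O:7][B:9]1OCCO1`. The step drawn here, read from left to right, is a propargylboration of an aldehyde, in which the far end of the triple bond takes the carbonyl carbon over a ring of six. Partner A is `C[C:3]#[C:1][CH2:5][B:9]1OCCO1`, which bears C1, C3, C5 and B9, and partner B is `[O:7]=[CH:6]C(F)F`, which bears C6 and O7.

Reading the drawing: C3-C6 and B9-O7 are new bonds, and C5-B9 breaks. The triple bond C3-C1 is a double bond in the product, C1-C5 rises to a double bond, and O7-C6 drops to a single bond. C3 carries a methyl group, C5 is a methylene end, and C6 carries a hydrogen and the difluoromethyl group. B9 holds two ring oxygens, tied together by a two-carbon bridge.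

Open questions. How long are the three bonds at the saddle point? How far has each one come? Does boron take up the carbonyl oxygen before it lets go of carbon? Which partner gives electrons? What does the shape change cost?

Geometry comes next. The path opens with C5-B9 measuring 1.58 Å at the reactant end of the path. The saddle point shows 2.31 Å for C3-C6 and 1.58 Å for B9-O7 and 1.70 Å for C5-B9 at the transition state.

Now progress, with one definition to keep in mind: by bond order is meant the Wiberg bond order in the IAO basis, by charge the IAO charge, at B3LYP-D3(BJ)/def2-SVP. B9-O7 has covered 57% of the way to its product bond order at the transition state, and C3-C6 has covered 25% of the way to its product bond order. On the breaking side, C5-B9 has covered 24% of the way to its product bond order. As for the boron question, along the path B9-O7 changes before C5-B9. Where does the saddle point lie? The three forming and breaking bonds have made 35% of their change in bond order on average at the transition state, and the saddle point is early. The path has a single stage.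

Electrons next. On the orbitals, the gap from the HOMO of partner A to the LUMO of partner B at B3LYP-D3(BJ)/def2-SVP, 4.5 eV, is smaller than the gap from the HOMO of partner B to the LUMO of partner A at B3LYP-D3(BJ)/def2-SVP, 9.0 eV. For the charge itself, partner B has given up 0.06 e of charge at the transition state, and partner A has taken up 0.06 e of charge at the transition state.

Energies need a convention: unless something else is named, an energy here is a free energy (low modes after Grimme, 1 atm) at ωB97M-V/def2-TZVP on geometries from B3LYP-D3(BJ)/def2-SVP in the gas phase and a barrier is counted from the separated molecules. What does bending each partner into shape cost? The electronic distortion energy of partner A at B3LYP-D3(BJ)/def2-SVP in the gas phase, 31.4 kcal/mol, is larger than that of partner B, 10.2 kcal/mol. Once bent, the partners meet with an electronic interaction energy of -43.9 kcal/mol between the two distorted partners at the transition state at B3LYP-D3(BJ)/def2-SVP in the gas phase.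

How high is the climb? The calculation gives a barrier that comes to 21.1 kcal/mol in free energy (low modes after Grimme, 1 atm) above the separated molecules at ωB97M-V/def2-TZVP//B3LYP-D3(BJ)/def2-SVP in the gas phase. And where does the step end? It closes with a reaction energy of -28.8 kcal/mol in free energy (low modes after Grimme, 1 atm) between the separate, relaxed molecules of the two sides at ωB97M-V/def2-TZVP//B3LYP-D3(BJ)/def2-SVP in the gas phase.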